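`Cl[C:6]#[N+:3][O-:4].O=C1C=CC(=O)[CH:7]=[C:2]1Br`

Before any number is trusted, it has to be clear which atoms are in play. The reacting atoms form a ring of five: C6, N3 and O4 from `Cl[C:6]#[N+:3][O-:4]`, C2 and C7 from `O=C1C=CC(=O)[CH:7]=[C:2]1Br`. In the first molecule a chlorine sits on C6, C6 is drawn with a triple bond to N3, and N3 carries a formal positive charge next to the formally negative O4. In the second molecule C2 and C7 are joined by a double bond inside a six-membered ring with two carbonyl groups; C2 bears the bromine and C7 a hydrogen.

The product `O=C1C=CC(=O)[C@H:7]2[O:4][N:3]=[C:6](Cl)[C@@:2]12Br` tells what must happen. C6-C2 forms and O4-C7 forms, two new bonds that close a five-membered ring fused onto the six-membered one. C6-N3 drops to a double bond. C2-C7 drops to a single bond. The bromine stays on C2 and the chlorine on C6.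

What remains open? How many stages does the path have? Where on it does the transition state lie? How far has each new bond come at a given place? How high is the barrier?

A word on how far a bond has come needs a definition: bond orders are Wiberg bond orders in the IAO basis. An energy needs a convention too: the level is B3LYP-D3(BJ)/def2-SVP in the gas phase and the energies are given in electronic energy, unless something else is named; a barrier is counted from the complex of the two partners.

On the count of stages, the path has a single stage.

Now the walk from the reactant end. What has to be known at the start is where C6 stands relative to C2, where O4 stands relative to C7, and what the energy is there. In the calculation, at 1% of the stretch of the path in which the bonds change the electronic energy at B3LYP-D3(BJ)/def2-SVP in the gas phase is 5.9 kcal/mol above the complex of the two partners, with C6-C2 at 2.61 Å (bond order 0.05), O4-C7 at 2.53 Å (0.06).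

The next thing to know is the place of the saddle point on this stretch: the transition state comes at 34% of the stretch of the path in which the bonds change. Judged by how far the bond changes have come, the transition state is early.

How far along does each of the two new bonds reach the middle of its change? For the carbon-carbon bond, C6-C2 is half changed at 49% of the stretch of the path in which the bonds change. For the oxygen-carbon bond, O4-C7 is half changed at 56% of that stretch.

Beyond both of these marks, the same two distances and their bond orders are worth a second look, along with the energy. Toward the product end, at 76% of the stretch of the path in which the bonds change the electronic energy at B3LYP-D3(BJ)/def2-SVP in the gas phase is 9.7 kcal/mol below the complex of the two partners, with C6-C2 at 1.69 Å (bond order 0.83), O4-C7 at 1.87 Å (0.66).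

That leaves the height of the climb. The optimised saddle point corresponds to a 12.1 kcal/mol barrier in electronic energy above the complex of the two partners at B3LYP-D3(BJ)/def2-SVP in the gas phase. How does a second method on the same geometries price it? It yields a 14.6 kcal/mol barrier in electronic energy above the complex of the two partners at ωB97M-V/def2-TZVP//B3LYP-D3(BJ)/def2-SVP in the gas phase.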